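`CC[N:8]=[N+:9]=[N-:4].c1coc([C:3]#[CH:1])n1>>CC[n:8]1[n:9][n:4][c:3](-c2ncco2)[cH:1]1`

`CC[N:8]=[N+:9]=[N-:4].Fc1ccccc1[C:3]#[CH:1]>>CC[n:8]1[n:9][n:4][c:3](-c2ccccc2F)[cH:1]1`

The two reactions shown share their class: either one, taken from left to right as drawn, is a 1,3-dipolar cycloaddition of an azide to an alkyne.

The oxazol-2-yl member and the 2-fluorophenyl member have the same azide on the left-hand side: the chain N8, N9, N4, with an ethyl group on N8, a formal plus charge on N9 and a formal minus charge on N4. Beside it stands a terminal alkyne, with hydrogen on C1 and the varied group on C3. On the right-hand side of each reaction stands one molecule, built on a ring of five atoms, N8, N9, N4, C3 and C1, and it carries no formal charges. Two bonds are new there, N8-C1 and N4-C3. No pair of atoms bonded on the left-hand side comes apart; what is gone is the triple bond between C1 and C3, which is now a ring bond. The one group that is changed sits on C3, an atom whose bonds change, on both sides of the reaction. In the oxazol-2-yl member it is a five-membered ring of its own, joined through the carbon between its oxygen and its nitrogen. In the 2-fluorophenyl member it is a benzene ring with fluorine on the carbon next to the point of attachment.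

For both members the reaction energy is taken between the separate, relaxed molecules of the two sides, right-hand side less left-hand side; the same structures, those optimised at B3LYP-D3(BJ)/def2-SVP, are used at both levels; reaction energies are ranked with their signs, the more negative being the lower, and not ranked at 1.0 kcal/mol or less apart; the reaction energies compared are electronic ones, for the gas phase. The oxazol-2-yl member's reaction energy at M06-2X/def2-TZVP amounts to -76.3 kcal/mol, the 2-fluorophenyl member's to -74.9 kcal/mol; the difference comes to 1.4 kcal/mol, and the lower value belongs to the oxazol-2-yl member. The reaction energies at ωB97M-V/def2-TZVP are -79.4 kcal/mol (the oxazol-2-yl member) and -78.1 kcal/mol (the 2-fluorophenyl member); the oxazol-2-yl member's reaction energy is the lower of the two, by 1.3 kcal/mol. Run the 2-fluorophenyl member's reaction forwards and the oxazol-2-yl member's backwards, on paper: the energy of that exchange is the 2-fluorophenyl member's reaction energy less the oxazol-2-yl member's. The oxazol-2-yl member's reaction energy shifts by -3.1 kcal/mol between M06-2X/def2-TZVP and ωB97M-V/def2-TZVP; the 2-fluorophenyl member's shifts by -3.2 kcal/mol: the difference goes from +1.4 kcal/mol to +1.3 kcal/mol, a change of 0.1 kcal/mol. In this class, where 420 pairs of 327 reactions are counted, by size, reaction energies shift by 3.4 kcal/mol in the median and differences change by 0.2 kcal/mol; eight in ten differences change by no more than 0.4 kcal/mol; 291 pairs can be ranked at M06-2X/def2-TZVP, and at ωB97M-V/def2-TZVP the ranking is unchanged in 268, reversed in none and lost, as too close, in 23; that count includes this pair. For a pair of the class that was not counted, carry the difference at M06-2X/def2-TZVP over unchanged; eight times out of ten the difference at ωB97M-V/def2-TZVP lies within 0.4 kcal/mol of that; the ranking is kept in 268 of 291 ranked pairs; for a single reaction energy the median shift is 3.4 kcal/mol, two times the difference's 0.2 kcal/mol or more; whether either level is right in itself, these counts do not say. The rule, applied to this pair, misses by 0.1 kcal/mol, within the 0.4 kcal/mol allowed; and the oxazol-2-yl member keeps the lower reaction energy from M06-2X/def2-TZVP to ωB97M-V/def2-TZVP.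

How often such an estimate holds was counted on some computed cases of the class; for further cases it may hold less often.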